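`COC[C@@H:7]1[CH2:8][C:1](c2ccccc2)=[N:3]1`

The reactant is a four-membered ring of C1, N3, C7 and C8, with a double bond between C1 and N3. A phenyl group sits on C1. C7 is a stereocentre: it carries a methoxymethyl group and one hydrogen, and it is bonded to N3 and C8. C8 is a ring methylene that stands between C7 and C1, with only hydrogens as its substituents. The step as drawn is `COC[C@@H:7]1[CH2:8][C:1](c2ccccc2)=[N:3]1>>COC/[CH:7]=[N:3]/[C:1](c1ccccc1)=[CH2:8]`. The step drawn here, read from left to right, is a four-electron ring opening of a 1-azetine.

The two sides of the arrow can be compared atom by atom. C8-C7 breaks, so the ring is lost. C8-C1 rises to a double bond, N3-C7 rises to a double bond, and C1-N3 drops to a single bond. The four ring atoms thus end up as an open chain running C8, C1, N3, C7, with two double bonds at its two ends and a single bond at its centre. The phenyl group stays on C1, the methoxymethyl group stays on C7, and C8 becomes a terminal methylene. C7 is a stereocentre on the left of the arrow only.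

What the structures leave open is the height of the pass and the way the bonds change along it. The charges are IAO charges and the bond orders are of Wiberg's kind, in the IAO basis. Unless something else is named, an energy here is an electronic energy at B3LYP-D3(BJ)/def2-SVP in the gas phase, and a barrier is counted from the minimum at the reactant end of the path.

The bond to look at is C8-C7, the one that breaks. In the calculation, 3% into the stretch of the path in which the bonds change, the electronic energy at B3LYP-D3(BJ)/def2-SVP in the gas phase stands at 18.2 kcal/mol above the minimum at the reactant end of the path; C8-C7 is 1.76 Å long (bond order 0.92). Where does the transition state lie on this stretch? The transition state comes at 37% of the stretch of the path in which the bonds change, and judged by how far the bond changes have come, the transition state is central. How high is that transition state? The calculation gives a 33.6 kcal/mol barrier in electronic energy above the minimum at the reactant end of the path at B3LYP-D3(BJ)/def2-SVP in the gas phase. Beside it stands a 35.4 kcal/mol barrier in electronic energy above the minimum at the reactant end of the path at ωB97M-V/def2-TZVP//B3LYP-D3(BJ)/def2-SVP in the gas phase. Where on the stretch is the breaking bond C8-C7 halfway through its change? C8-C7 is half changed at 41% of the stretch of the path in which the bonds change. In how many stages do the bonds change? Along the path the bonds change in one stage.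

The same bond, C8-C7, is the one to look at once more. On the computed path, 97% into the stretch of the path in which the bonds change, the electronic energy at B3LYP-D3(BJ)/def2-SVP in the gas phase stands at 12.9 kcal/mol above the minimum at the reactant end of the path; C8-C7 is 2.58 Å long (bond order 0.11). The point at 97% of that stretch is not the path's end: its energy stands 15.3 kcal/mol above the minimum at the product end of the path. The step comes with a reaction energy of -2.4 kcal/mol in electronic energy between the minima at the two ends of the path at B3LYP-D3(BJ)/def2-SVP in the gas phase.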